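Trust nothing yet, and begin at the reactant end of the path, with the structures alone. The reaction as drawn is `COC(C[C@@:5]1([F:1])[N:8]=[N:9]1)OC>>COC(C[C:5][F:1])OC.[N:8]#[N:9]`. On the left stands a three-membered ring of C5, N8 and N9. N8 and N9 are joined by a double bond, and each of them is bonded to C5. C5 also carries F1 and a methylene group, and that methylene group leads on to a carbon bearing two methoxy groups. On the right, C5 still carries F1 and the same chain, yet it has lost both nitrogens, and N8 and N9 leave as a separate molecule with a triple bond between them. C5 ends up with just two bonds, one to F1 and one to the methylene group. As drawn, from left to right, this step is a loss of dinitrogen from a diazirine to a carbene.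

What must go is plain from the drawing: C5-N8 breaks and C5-N9 breaks, two bonds in all. N8-N9 is drawn double on the left and triple on the right. The methoxy groups and the chain are drawn alike on both sides, so the drawing puts the action at C5, N8 and N9. What the drawing cannot give is any energy or any distance along the way, and those have to come from the calculation. The setting, unless another is named: electronic energy, B3LYP-D3(BJ)/def2-SVP, the gas phase; a barrier is measured from the minimum at the reactant end of the path. By bond order is meant the Wiberg bond order in the IAO basis.

Begin with the two bonds that must go. What are C5-N8 and C5-N9 like near the foot of the climb? 3% into the stretch of the path in which the bonds change, the electronic energy at B3LYP-D3(BJ)/def2-SVP in the gas phase stands at 17.3 kcal/mol above the minimum at the reactant end of the path; C5-N8 is 1.49 Å long (bond order 0.95), C5-N9 is 1.63 Å long (0.87).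

Now the saddle point itself, which no drawing shows. Where does the transition state lie? The transition state lies at 34% of the stretch of the path in which the bonds change. How high is it? The climb comes out as a 36.9 kcal/mol barrier at B3LYP-D3(BJ)/def2-SVP in the gas phase, in electronic energy, above the minimum at the reactant end of the path. And with a second method on the same path? That calculation returns a 38.0 kcal/mol barrier at ωB97M-V/def2-TZVP//B3LYP-D3(BJ)/def2-SVP in the gas phase, in electronic energy, above the minimum at the reactant end of the path. How far have C5-N8 and C5-N9 come at that point? The two breaking bonds have made 38% of their change in bond order at the transition state, on average: by that measure (under 40% early, over 60% late) it is early; where it lies on the way, in per cent of the stretch, is another measure.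

One look past the saddle remains, at C5 and its two nitrogens. What still binds C5 to N8 and N9 on the far side of the transition state? 48% into the stretch of the path in which the bonds change, the electronic energy at B3LYP-D3(BJ)/def2-SVP in the gas phase stands at 33.8 kcal/mol above the minimum at the reactant end of the path; C5-N8 is 1.89 Å long (bond order 0.44), C5-N9 is 2.21 Å long (0.34). From the point at 48% of that stretch the energy has 21.9 kcal/mol yet to fall to the minimum at the product end of the path. The reaction as a whole carries an 11.9 kcal/mol reaction energy at B3LYP-D3(BJ)/def2-SVP in the gas phase, in electronic energy, between the minima at the two ends of the path.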